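The question is which bonds change in `CC[C:6]#[N+:3][O-:9].CN(C)/[CH:4]=[CH:8]/C#N>>CC[C:6]1=[N:3][O:9][C@H:8](C#N)[C@H:4]1N(C)C` and how high the barrier of this step stands.

Two bonds form, C6-C4 and O9-C8. C6-N3 drops to a double bond, and C4-C8 drops to a single bond; nothing is drawn as breaking. On the left stand two partners. The nitrile oxide `CC[C:6]#[N+:3][O-:9]` is a chain of three heavy atoms at its reacting end: C6 carries the ethyl group and is triply bonded to N3, N3 bears the formal positive charge, and O9, singly bonded to N3, bears the formal negative charge. The alkene `CN(C)/[CH:4]=[CH:8]/C#N` offers two carbons: C4 carries the dimethylamino group and one hydrogen, C8 carries the cyano group and one hydrogen, and a double bond joins them.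

The ends of the three-atom unit are C6 and O9, and each of them finds a partner on the alkene: C6 goes to the carbon with the dimethylamino group, C4, and O9 to the carbon with the cyano group, C8. Read along the product `CC[C:6]1=[N:3][O:9][C@H:8](C#N)[C@H:4]1N(C)C`, the atoms run C6, N3, O9, C8, C4 and back to C6, a ring of five atoms as drawn. Inside it C6 is double-bonded to N3 and still bears the ethyl group, O9 links N3 to C8, and C8 and C4 keep their cyano and dimethylamino groups and their hydrogens. The formal charges of the nitrile oxide are gone, and C4 and C8 are now stereocentres. Counted as drawn, the five atoms share six bond lines on the left and six on the right: the two new ring bonds take up the two lines given up by the triple bond and the double bond. Everything here happens in the same step, and at its saddle point the reacting atoms form a ring of five atoms.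

No structure was relaxed in a solvent: each number there rests on single points at the gas-phase geometries and is set against the gas phase; energies are electronic, at B3LYP-D3(BJ)/def2-SVP, the barrier counted from the complex of the two partners; 0.5 kcal/mol or less counts as about the same. The calculation finds a barrier of 28.3 kcal/mol in the gas phase. The conductor-like model lowers the barrier by 0.8 kcal/mol in acetonitrile and lowers it by 0.3 kcal/mol in toluene: the second counts as about the same as in the gas phase. SMD lowers the barrier by 0.5 kcal/mol in acetonitrile and raises it by 0.4 kcal/mol in toluene: both count as about the same as in the gas phase. For toluene SMD leaves the barrier 0.7 kcal/mol above the conductor-like model's, the larger of the two gaps between the models. Charges are IAO charges. The labelled atoms are C6, N3 and O9 of the nitrile oxide and C4 and C8 of the alkene, where C6-C4 and O9-C8 form, C6-N3 drops to a double bond and C4-C8 drops to a single bond. Signs aside, the labelled atoms bear 0.29 e less charge at the transition state than at the reactant end of the path. Take 100 steps computed alike whose labelled atoms bear over 0.10 e less charge, signs aside, at the transition state: acetonitrile in the conductor-like model lowers the barrier in 31 of them, leaves it about the same in 38 and raises it in 31; this step is among the 31 with the lower barrier; in SMD acetonitrile leaves this step's barrier about the same.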